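`C[S@:7]([CH2:5][C:3](c1cccc(C#N)c1)=[CH2:6])=[O:2]`

Notes to self on one step, beginning with the groups at the reacting atoms. S7 carries a methyl group, the oxygen O2 and the methylene carbon C5. C5 is joined to C3, and C3 carries a benzene ring and a double bond to the terminal methylene carbon C6. On that ring, the cyano group stands meta to the carbon attached to C3. The reaction as drawn: `C[S@:7]([CH2:5][C:3](c1cccc(C#N)c1)=[CH2:6])=[O:2]>>C[S:7][O:2][CH2:6][C:3](c1cccc(C#N)c1)=[CH2:5]`. As drawn, from left to right, this step is a [2,3]-sigmatropic rearrangement of an allylic sulfoxide or selenoxide (the Mislow-Evans type).

The reactant, `[CH2:6]=[C:3]([CH2:5][S@@:7](C)=[O:2])c1cccc(C#N)c1`, is a sulfoxide with a defined configuration drawn at S7, and the allylic chain runs from S7 through C5 and C3 to C6. Five atoms carry all the bond changes: S7, O2, C5, C3 and C6. C6-O2 forms, joining the sulfoxide oxygen to the terminal methylene carbon. C5-S7 breaks, which detaches the sulfur from the carbon chain at its original point of attachment. C3-C5 rises to a double bond. C6-C3 drops to a single bond. S7-O2 drops to a single bond. In the calculation, the reacting atoms form a ring of five atoms at the saddle point. The methyl group remains on S7, and the benzene ring remains on C3 with its cyano group untouched.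

The product is `[CH2:5]=[C:3]([CH2:6][O:2][S:7]C)c1cccc(C#N)c1`. Its new connection is the chain S7-O2-C6, so the sulfur now bears only the methyl group and O2, while C5 is now the terminal methylene carbon of the alkene. The stereocentre drawn at S7 is absent from this structure.

On geometries from B3LYP-D3(BJ)/def2-SVP throughout: electronic energies in the gas phase, with barriers from the reactant at its lowest located minimum. From B3LYP-D3(BJ)/def2-SVP to B3LYP-D3(BJ)/def2-TZVP this step's barrier goes from 11.8 kcal/mol to 18.6 kcal/mol: by +6.8 kcal/mol. Its class, 63 steps computed alike, has a median of +5.6 kcal/mol for that change, with eight of ten from +2.4 kcal/mol to +6.9 kcal/mol: this step lies inside that span. What to allow for on a next step of this class computed alike: 3.2 kcal/mol around the barrier at B3LYP-D3(BJ)/def2-SVP with the class's median added, as in eight of ten or more of these steps. For this step too the sum came within the allowance: 17.4 kcal/mol, 1.2 kcal/mol from its barrier at B3LYP-D3(BJ)/def2-TZVP; with nothing added the two barriers lie 6.8 kcal/mol apart; this step is itself among the 63 steps counted.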